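In `CC(C)(C)[C:2]1=[C:8](Cl)[CH2:3][S:6](=O)(=O)[CH2:5]1>>CC(C)(C)[C:2]([C:8](Cl)=[CH2:3])=[CH2:5].O=[S:6]=O`, a tert-butyl group stands on C2 and a chlorine atom on C8, the two carbons joined by the double bond of the ring. Next to these carbons lie two methylene groups, C5 beside C2 and C3 beside C8, and both methylene carbons are bonded to S6, which carries two oxo groups. The reactant is a neutral cyclic sulfone with five ring atoms: four carbons and one sulfur. The sulfur atom has four neighbours, the two methylene carbons and the two oxygens. In the reaction C3-S6 and C5-S6 break, which opens the ring and releases S6 with its two oxygens as sulfur dioxide, a separate product. In the carbon skeleton, C3-C8 rises to a double bond, C2-C5 rises to a double bond, and C2-C8 drops to a single bond. What is new in the organic product is an open-chain diene with C3 and C5 as its two methylene ends, each now without sulfur.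

34 reactions that we have computed ourselves make up a card (a summary in numbers, counted over reactions of one class) of this reaction's class: each is, as drawn, a cheletropic loss of sulfur dioxide from a 3-sulfolene to a diene; without exception they start from a 3,4-disubstituted 3-sulfolene with a chloro, methoxy, methoxycarbonyl or trifluoromethyl group on a double-bond carbon of the ring; each holds 9 to 13 non-hydrogen atoms in all. Among the card's reactions the group on the other double-bond carbon changes. The level is ωB97M-V/def2-TZVP//B3LYP-D3(BJ)/def2-SVP in the gas phase, the energies are electronic, and a barrier counts from the minimum at the reactant end of the path. The card's median barrier is 33.9 kcal/mol, and eight of ten of its barriers lie between 30.8 kcal/mol and 35.3 kcal/mol. With each member left out in turn, the median of the others misses its barrier by 1.7 kcal/mol on the mean and comes within two kcal/mol for 68% of them. The card's estimate for this reaction, made without it, comes to 33.7 kcal/mol. Computed, this reaction's barrier comes to 36.9 kcal/mol. The range of eight in ten of the card's barriers has this one over its upper end. Estimate and calculation lie 3.2 kcal/mol apart, the estimate too low; on the mean the card errs by 1.7 kcal/mol, so this miss is the larger. The card tells the two breaking bonds by their length: in each of its reactions the shorter one and the longer one; at the saddle point, the shorter breaking bond (C3-S6 here) spans 2.07 Å to 2.23 Å over the card's middle eight tenths, is estimated at 2.19 Å and calculated at 2.22 Å; the longer breaking bond (C5-S6 here) spans 2.36 Å to 2.42 Å over the card's middle eight tenths, is estimated at 2.40 Å and calculated at 2.42 Å.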